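Study notes on one step, for later: `Fc1ccc([N:5]=[N+:3]=[N-:6])cc1.CC(=O)[C:4]#[CH:8]>>CC(=O)[c:4]1[n:5](-c2ccc(F)cc2)[n:3][n:6][cH:8]1`.

The forecaster's first thought on seeing these structures was that the azide would supply electrons and that the triple bond next to the acetyl group would accept them. Before going on with that, I pin down what is drawn.

The step drawn here, read from left to right, is a 1,3-dipolar cycloaddition of an azide to an alkyne.

Partner A is `[N-:6]=[N+:3]=[N:5]c1ccc(F)cc1`, which bears N3, N5 and N6, and partner B is `[CH:8]#[C:4]C(C)=O`, which bears C4 and C8.

Reading the drawing: N5 carries the fluorophenyl ring, N3 is the middle nitrogen of the chain, and N6 is its free end. C4 carries the acetyl group, and C8 carries the hydrogen at the end of the triple bond. Two bonds form, N5-C4 and N6-C8. The product as drawn holds a five-membered ring, with the acetyl group and the fluorophenyl ring on neighbouring ring atoms. The fluorine and the methyl ketone stay as they are in the drawing, each on its own part of the molecule.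

Back to the forecast, starting with the geometry. The forecaster mistook N6 for the nucleophilic end, which in an azide is the substituted nitrogen, here N5. It reasoned that the acetyl group would withdraw density through conjugation. The forecaster argued that C8 should be the most electrophilic alkyne carbon since the largest acceptor lobe should sit on the carbon remote from the carbonyl. The forecaster inferred that N6-C8 should be the shorter forming bond at the transition state and that N5-C4 should be the longer. It expected both to be stretched well beyond their final lengths, and it guessed a figure for each.

For the barrier, the forecaster argued that both molecules would have to bend substantially. It expected the azide to lose its linearity and the alkyne carbons to pyramidalize, though the latter is probably mistaken, since alkyne carbons bend from linear towards trigonal planar. It thought the acetyl group should lower the acceptor orbital and so reduce this cost somewhat. The forecaster concluded that an uncatalysed step would keep much of the cost, and it guessed a figure for the climb above the weak complex of the two molecules. The forecaster pictured long forming bonds in clearly bent fragments, and it concluded that the transition state would be central.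

Now the calculation, beginning with the saddle point itself. The optimised structure has a single imaginary frequency of 420i cm-1. Along the path the bonds change in one stage. N5-C4 makes up 29% of the stretching of the two forming bonds in the imaginary mode, and N6-C8 makes up 71% of the stretching of the two forming bonds in the imaginary mode.

Next, the distances between the reacting atoms. The saddle point has N5-C4 measuring 2.26 Å at the transition state. The forecast of 2.35 Å for N5-C4 was 0.09 Å too long, which counts as a hit. The second forming bond comes in as N6-C8 measuring 2.05 Å. The forecast of 2.15 Å for N6-C8 was 0.10 Å too long, which counts as a hit. For scale, the closed ring has N5-C4 measuring 1.37 Å at the product end of the path and N6-C8 measuring 1.35 Å.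

Lengths alone leave open how far the electrons have moved, so bond orders come next. Bond orders are Wiberg bond orders in the IAO basis and charges are IAO charges, at B3LYP-D3(BJ)/def2-SVP. The saddle point carries N5-C4 with a bond order of 0.23 at the transition state and N6-C8 with a bond order of 0.36. Inside the two molecules it has N3-N6 with a bond order of 2.09 and C4-C8 with a bond order of 2.48. How far along is that? N5-C4 has made 19% of its change in bond order, and N6-C8 has made 26% of its change in bond order. The two forming bonds have made 22% of their change in bond order on average, and the calculation adds a synchronicity of 0.84 at the transition state. The blind forecast that the transition state would be central does not hold: this is an early transition state.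

Energies now. Energies are given in electronic energy at ωB97M-V/def2-TZVP//B3LYP-D3(BJ)/def2-SVP in the gas phase and a barrier is counted from the complex of the two partners, unless something else is named. Partner A has the HOMO of partner A at -6.4 eV at B3LYP-D3(BJ)/def2-SVP and the LUMO of partner A at -1.2 eV at B3LYP-D3(BJ)/def2-SVP. Partner B has the HOMO of partner B at -7.4 eV at B3LYP-D3(BJ)/def2-SVP and the LUMO of partner B at -1.8 eV at B3LYP-D3(BJ)/def2-SVP. Pairing these across the two molecules, the gap from the HOMO of partner B to the LUMO of partner A at B3LYP-D3(BJ)/def2-SVP, 6.2 eV, is larger than the gap from the HOMO of partner A to the LUMO of partner B at B3LYP-D3(BJ)/def2-SVP, 4.6 eV. On charge, partner A has given up 0.03 e of charge at the transition state, and partner B has taken up 0.03 e of charge at the transition state.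

The whole step comes with a -66.2 kcal/mol reaction energy at ωB97M-V/def2-TZVP//B3LYP-D3(BJ)/def2-SVP in the gas phase, in electronic energy, between the minima at the two ends of the path. What remains is the climb, and it splits into the cost of distorting each molecule and the interaction of the distorted pair. The 19.1 kcal/mol of electronic energy to distort partner A, the 7.1 kcal/mol of electronic energy to distort partner B and the electronic interaction energy of -15.9 kcal/mol between them add up to the barrier of 10.3 kcal/mol in electronic energy above the separated molecules at B3LYP-D3(BJ)/def2-SVP in the gas phase. The height of the step on the home scale comes out as a barrier of 22.3 kcal/mol at ωB97M-V/def2-TZVP//B3LYP-D3(BJ)/def2-SVP in the gas phase, in electronic energy, above the complex of the two partners. The blind forecast of 27.0 kcal/mol for the barrier in electronic energy above the complex of the two partners at ωB97M-V/def2-TZVP//B3LYP-D3(BJ)/def2-SVP in the gas phase was 4.7 kcal/mol too high.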